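`CC(=O)/[C:9](C)=[S+:1]/[O-:4].C[C:6]#[C:7]Br`

The ring in which the bonds change has five atoms, C9, S1, O4, C7 and C6, and it can be read off the step as drawn: `CC(=O)/[C:9](C)=[S+:1]/[O-:4].C[C:6]#[C:7]Br>>CC(=O)[C@:9]1(C)[S:1][O:4][C:7](Br)=[C:6]1C`. As drawn, from left to right, this step is a 1,3-dipolar cycloaddition of a sulfine (a thiocarbonyl oxide) to an alkyne. This sulfine has two forms, and this step starts from the one with the larger group on carbon across from the oxygen; its barrier and reaction energy count from that form alone.

In the sulfine, C9 carries an acetyl group and a methyl group and is double-bonded to S1, which bears a formal positive charge, while O4 bears a formal negative charge. In the alkyne, C6 carries a methyl group and C7 carries bromine. Two bonds form, C9-C6 and O4-C7. C9-S1 drops to a single bond. C6-C7 is drawn as a triple bond in the alkyne and as a double bond in the ring. The transition state is s-trans: the non-reacting carbonyl group on C9 has its oxygen on the side of its bond to C9 away from the double bond C9-S1.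

How high does the saddle point stand on the way to this ring? From which point is that height counted? And how far does the number depend on the method applied to the same structures?

Energies are given in electronic energy at ωB97M-V/def2-TZVP//B3LYP-D3(BJ)/def2-SVP in the gas phase and a barrier is counted from the separated molecules, unless something else is named. For this saddle point the calculation arrives at a barrier that comes to 26.5 kcal/mol in electronic energy above the separated molecules at ωB97M-V/def2-TZVP//B3LYP-D3(BJ)/def2-SVP in the gas phase. Two partners offer a second starting point, the complex that they form. From that complex the same saddle point presents a barrier that comes to 30.8 kcal/mol in electronic energy above the complex of the two partners at ωB97M-V/def2-TZVP//B3LYP-D3(BJ)/def2-SVP in the gas phase. The distance between the two zeros can also be read with the method that produced the geometries. Counted from the complex of the two partners the barrier in electronic energy at B3LYP-D3(BJ)/def2-SVP in the gas phase is 6.7 kcal/mol higher than counted from the separated molecules. The depth of the complex is no sharp number here: in a double-zeta basis close partners borrow each other's basis functions, and that lowers both the complex and the transition state by a few kcal/mol against the separated molecules.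

The remaining question leaves the structures untouched and changes the method alone. With the saddle point and the minima on both sides kept as optimised at B3LYP-D3(BJ)/def2-SVP, the barrier in electronic energy above the separated molecules in the gas phase comes to 16.5 kcal/mol at B3LYP-D3(BJ)/def2-SVP, 27.4 kcal/mol at M06-2X/def2-TZVP, 22.3 kcal/mol at ωB97X-D/def2-SVP, 29.9 kcal/mol at ωB97X-D/def2-TZVP and 26.5 kcal/mol at ωB97M-V/def2-TZVP. Each of three methods can then be set against the one that produced the geometries, one pair at a time. For the first pair, from B3LYP-D3(BJ)/def2-SVP to ωB97X-D/def2-SVP//B3LYP-D3(BJ)/def2-SVP the barrier, counted from the separated molecules, rises by 5.8 kcal/mol; both barriers are in electronic energy in the gas phase. For the second pair, from B3LYP-D3(BJ)/def2-SVP to M06-2X/def2-TZVP//B3LYP-D3(BJ)/def2-SVP the barrier, counted from the separated molecules, rises by 10.9 kcal/mol; both barriers are in electronic energy in the gas phase. For the third pair, from B3LYP-D3(BJ)/def2-SVP to ωB97X-D/def2-TZVP//B3LYP-D3(BJ)/def2-SVP the barrier, counted from the separated molecules, rises by 13.4 kcal/mol; both barriers are in electronic energy in the gas phase.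

That leaves the destination, the ring `CC(=O)[C@:9]1(C)[S:1][O:4][C:7](Br)=[C:6]1C`, with S1 and O4 formally neutral. The step has a reaction energy of -54.4 kcal/mol in electronic energy between the minima at the two ends of the path at B3LYP-D3(BJ)/def2-SVP in the gas phase. The path has a reaction energy of -47.9 kcal/mol in electronic energy between the minima at the two ends of the path at ωB97M-V/def2-TZVP//B3LYP-D3(BJ)/def2-SVP in the gas phase.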